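The step as drawn: `O=C(Nc1c([nH]c(=O)[nH]c1)=O)/[CH:9]=[CH:8]/C=C/C.[cH:6]1[cH:3][cH:5]o[cH:7]1>>c1(=O)[nH]cc(c(=O)[nH]1)NC(=O)[C@H:9]1[C@H:5]2O[C@@H:7]([C@@H:8]1/C=C/C)[CH:6]=[CH:3]2`. Start with the substrate and its alkene carbons. C9 carries the amide carbonyl, and the amide nitrogen sits on a ring that holds two carbonyl groups of its own. C8 carries a propenyl group, so a second carbon-carbon double bond stands right next to it. The two ends of this alkene therefore bear quite different groups. In the furan, C5 and C7 are the carbons next to oxygen, and each carries one hydrogen. C6 and C3 sit between them.

The drawing shows a Diels-Alder reaction.

In the product, C8-C7 and C9-C5 are new bonds, and the furan oxygen bridges C5 and C7. C8-C9 drops to a single bond, C7-C6 and C3-C5 drop to single bonds, and C6-C3 becomes a double bond. The neural network potential OrbMol v2 gave both energies and geometries. The potential stands in for ωB97M-V/def2-TZVPD. Energies and geometries both carry a correction from a small network taught on like steps at the potential's target DFT level.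

With such different groups on C8 and C9, which of the two new bonds is shorter at the transition state? In the calculation, C8-C7 in the transition state, 2.05 Å, is shorter than C9-C5, 2.14 Å. For scale, the computed product has C8-C7 at 1.56 Å at the product end and a C9-C5 distance of 1.57 Å at the end of the path.

How far have the other bonds changed? GFN2-xTB provided both the charges and the Wiberg bond orders. The two new bonds show a bond order of 0.40 for C8-C7 at the saddle point and a bond order of 0.35 for C9-C5. The alkene of the substrate shows a bond order of 1.37 for C8-C9. The furan ring shows a bond order of 1.27 for C7-C6, a bond order of 1.57 for C6-C3 and a bond order of 1.29 for C3-C5.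

Which partner gives electrons to the other? Here the furan has given up electron density at the saddle point, and the substrate has taken up electron density at the saddle point.

Now the energies, and how high the climb is. Values are gas-phase electronic energy, measured from the separate molecules. The climb comes out as a 24.0 kcal/mol barrier. And where does the step finish? The two sides differ by an energy of reaction of -6.6 kcal/mol, between the separated, relaxed molecules of both sides. One starting conformer stands behind the barrier. The carbonyl group on the alkene lies away from the diene (exo), and the other approach is not told here.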